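`c1ccc([C:1]2=[CH:3][CH:10]=[CH:12][CH2:13][CH2:11]2)nc1.Cl[C:9]#[CH:5]`

Notes to self on this step, read straight off the drawing. C11 stands next to C1, the ring carbon that carries a pyridyl group, and C13 stands next to the ring carbon C12; on the other partner, chlorine sits on C9 and one hydrogen sits on C5. The whole reaction as drawn: `c1ccc([C:1]2=[CH:3][CH:10]=[CH:12][CH2:13][CH2:11]2)nc1.Cl[C:9]#[CH:5]>>c1ccc(-[c:1]2[cH:11][cH:13][cH:12][cH:10][cH:3]2)nc1.Cl[CH:9]=[CH2:5]`. As drawn, from left to right, this step is a transfer of two hydrogens from a cyclohexadiene to an alkyne, drawn as one step.

Left side, molecule one: `[CH:10]1=[CH:12][CH2:13][CH2:11][C:1](c2ccccn2)=[CH:3]1` is a six-membered carbon ring with two ring double bonds, C1-C3 and C10-C12, and a single bond, C3-C10, between them. C11 and C13 are neighbouring ring methylene carbons, and the pyridine is joined to C1 through its carbon next to nitrogen. Left side, molecule two: `[CH:5]#[C:9]Cl` is chloroethyne, with C5-C9 drawn as a triple bond.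

Right side, molecule one: `[cH:12]1[cH:13][cH:11][c:1](-c2ccccn2)[cH:3][cH:10]1` is a pyridine carrying a phenyl ring, the six labelled carbons now forming a benzene ring in which C11 and C13 have one hydrogen each. Right side, molecule two: `[CH2:5]=[CH:9]Cl` is chloroethene, with C5-C9 drawn as a double bond, two hydrogens on C5 and one on C9.

New on the product side are H13-C5 and H11-C9. Gone are H13-C13 and C11-H11. H11 passes from C11 to C9, and H13 passes from C13 to C5: the two hydrogens leave neighbouring ring carbons and end up on the two different alkyne carbons.

The comparison is of electronic energies in the gas phase; a reaction energy is the difference between the separate, relaxed molecules of the two sides; one set of geometries, optimised at B3LYP-D3(BJ)/def2-SVP, serves both levels. From B3LYP-D3(BJ)/def2-SVP to ωB97M-V/def2-TZVP this step's reaction energy goes from -59.4 kcal/mol to -55.9 kcal/mol, a shift of +3.5 kcal/mol. For this class (46 counted steps), the same change of level shifts the reaction energy by +4.2 kcal/mol in the median, by +3.3 kcal/mol to +5.3 kcal/mol in eight of ten; this step, one of those counted, lies inside that span. Given a further step of the class, the estimate of the reaction energy at ωB97M-V/def2-TZVP is the value at B3LYP-D3(BJ)/def2-SVP plus 4.2 kcal/mol, give or take 1.1 kcal/mol (how far that span reaches from its median); it is the shift's spread that the margin measures: how near either level comes to the true value is another matter. On this step: -59.4 kcal/mol plus 4.2 kcal/mol gives -55.2 kcal/mol; the calculation at ωB97M-V/def2-TZVP has -55.9 kcal/mol, 0.7 kcal/mol away, inside the margin; if the 4.2 kcal/mol is left out, the gap comes to 3.5 kcal/mol.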